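`[CH:5]#[N+:4][S-:8].N#CC[N:9]=[CH2:7]>>N#CC[N:9]1[CH:5]=[N:4][S:8][CH2:7]1`

`FC(F)[C:5]#[N+:4][S-:8].N#CC[N:9]=[CH2:7]>>N#CC[N:9]1[C:5](C(F)F)=[N:4][S:8][CH2:7]1`

The pair shown is made of two reactions of a single class: from left to right as drawn, a 1,3-dipolar cycloaddition of a nitrile sulfide to an imine each time.

Both reactions share one partner, the imine with its methylene end C7 double-bonded to N9 and a cyanomethyl group on N9. On the left-hand side of the hydrogen member, this imine stands beside a nitrile sulfide: a chain of C5, N4 and S8, with a hydrogen on C5, a triple bond from C5 to N4, a formal plus charge on N4 and a formal minus charge on S8. On the left-hand side of the difluoromethyl member, the nitrile sulfide bears a difluoromethyl group on C5 in place of that hydrogen. The right-hand side of each reaction is one neutral molecule with a five-membered ring of C5, N4, S8, C7 and N9. The ring has two new bonds, C5-N9 and S8-C7. No bond is gone outright. C5-N4 is triple on the left-hand side and double on the right-hand side. N9-C7 is double on the left-hand side and single on the right-hand side. The one group changed, hydrogen or difluoromethyl, sits on C5 on both sides, directly on an atom whose bonds change.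

One definition serves both members: right-hand side less left-hand side, taken between the separate, relaxed molecules of the two sides; in the solvent model no structure is relaxed again: reactants and products stand as optimised in the gas phase; which member has the lower, that is the more negative, reaction energy is said only for differences above 1.0 kcal/mol; the reaction energies compared are electronic ones, from the single level B3LYP-D3(BJ)/def2-SVP.

In the gas phase the hydrogen member shows a reaction energy of -46.4 kcal/mol, the difluoromethyl member one of -50.4 kcal/mol; the difluoromethyl member's reaction energy is the lower of the two, by 4.0 kcal/mol.

In a conductor-like polarizable continuum model of acetonitrile, -44.6 kcal/mol is computed as the reaction energy of the hydrogen member, -49.3 kcal/mol as that of the difluoromethyl member: the difluoromethyl member is lower in reaction energy by 4.7 kcal/mol.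

The difference, the difluoromethyl member's reaction energy less the hydrogen member's, is what a formal exchange would cost or give: the difluoromethyl member's reaction forwards together with the hydrogen member's backwards.

On going from the gas phase to the conductor-like model of acetonitrile the reaction energy of the hydrogen member shifts by +1.8 kcal/mol, the one of the difluoromethyl member by +1.1 kcal/mol: the difference goes from -4.0 kcal/mol to -4.7 kcal/mol, a change of 0.7 kcal/mol.

Within the class (67 counted pairs from 56 reactions), 1.8 kcal/mol is the median size of a difference's change, 2.6 kcal/mol that of a reaction energy's shift; in eight pairs out of ten the change is 2.4 kcal/mol or less; ranking is possible in the gas phase for 51 pairs: in the conductor-like model of acetonitrile the ranking comes out the same in 48, opposite in 1, too close to call in 2; this pair was itself counted.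

Given a further pair from this class, no correction is applied: the difference in the gas phase is taken over in the conductor-like model of acetonitrile, and eight times out of ten that misses by 2.4 kcal/mol or less; of the 51 ranked pairs the ranking survives in 48; single reaction energies are shifted more, but less than twice as much: 2.6 kcal/mol against 1.8 kcal/mol in the median; whether the continuum model is right in itself, these counts do not say.

The rule, applied to this pair, misses by 0.7 kcal/mol, within the 2.4 kcal/mol allowed; the ranking is the same both times: the difluoromethyl member lies lower in the gas phase and in the conductor-like model of acetonitrile.

How often such an estimate holds was counted on some computed cases of the class; for further cases it may hold less often.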